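`C[C:1](=[CH:5]N/[CH:7]=[N:6]/N)[CH3:3]`

Two bonds have to be made, C7-C5 and N6-H3, and one has to be given up: C3-H3 breaks. That is the bookkeeping for turning `C[C:1](=[CH:5]N/[CH:7]=[N:6]/N)[CH3:3]` into `C[C:1]([CH:5]1N[CH:7]1[NH:6]N)=[CH2:3]`.

Read the starting material as drawn. C1 carries two methyl groups and a double bond to C5. C5 is joined through a nitrogen to C7, and C7 is doubly bonded to N6, which bears an amino group. In the product C5 and C7 are bonded to each other, so with the nitrogen between them they make a three-membered ring. H3 has left the methyl carbon C3 and now sits on N6. The double bonds are redrawn to suit: C1-C5 drops to a single bond, C3-C1 rises to a double bond, and C7-N6 drops to a single bond. At the saddle point the reacting atoms form a ring of six atoms: C1, C3, H3, N6, C7 and C5.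

The structures stop there and the practical questions start. How high is the barrier for this step? And how does that number depend on the level chosen to evaluate it? For everything below, the level is B3LYP-D3(BJ)/def2-SVP in the gas phase and the energies are given in electronic energy, unless something else is named; a barrier is counted from the minimum at the reactant end of the path. The saddle point and the minima on both sides of it were optimised at this level, and each other level is a single point on those geometries.

The shifts come before the absolute values. With the same basis set, in electronic energy in the gas phase, the change from B3LYP-D3(BJ)/def2-SVP to B3LYP/def2-SVP//B3LYP-D3(BJ)/def2-SVP raises the barrier, counted from the minimum at the reactant end of the path, by 2.6 kcal/mol. For the next level, in electronic energy in the gas phase, the change from B3LYP-D3(BJ)/def2-SVP to M06-2X/def2-TZVP//B3LYP-D3(BJ)/def2-SVP moves the barrier, counted from the minimum at the reactant end of the path, by 0.2 kcal/mol, which counts as about the same. For the remaining one, in electronic energy in the gas phase, the change from B3LYP-D3(BJ)/def2-SVP to ωB97M-V/def2-TZVP//B3LYP-D3(BJ)/def2-SVP moves the barrier, counted from the minimum at the reactant end of the path, by 0.0 kcal/mol, which counts as about the same.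

Now the barriers themselves, in the same order. The geometry's own level yields a 52.5 kcal/mol barrier in electronic energy above the minimum at the reactant end of the path at B3LYP-D3(BJ)/def2-SVP in the gas phase. The calculation then finds a 55.1 kcal/mol barrier in electronic energy above the minimum at the reactant end of the path at B3LYP/def2-SVP//B3LYP-D3(BJ)/def2-SVP in the gas phase. Next comes a 52.4 kcal/mol barrier in electronic energy above the minimum at the reactant end of the path at M06-2X/def2-TZVP//B3LYP-D3(BJ)/def2-SVP in the gas phase. The list closes with a 52.5 kcal/mol barrier in electronic energy above the minimum at the reactant end of the path at ωB97M-V/def2-TZVP//B3LYP-D3(BJ)/def2-SVP in the gas phase.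

What does the step cost from one end of the path to the other? The optimisation level returns a reaction energy of 32.4 kcal/mol in electronic energy between the minima at the two ends of the path at B3LYP-D3(BJ)/def2-SVP in the gas phase. The second level has a reaction energy of 34.6 kcal/mol in electronic energy between the minima at the two ends of the path at B3LYP/def2-SVP//B3LYP-D3(BJ)/def2-SVP in the gas phase. The third comes out with a reaction energy of 24.4 kcal/mol in electronic energy between the minima at the two ends of the path at M06-2X/def2-TZVP//B3LYP-D3(BJ)/def2-SVP in the gas phase. The fourth delivers a reaction energy of 24.9 kcal/mol in electronic energy between the minima at the two ends of the path at ωB97M-V/def2-TZVP//B3LYP-D3(BJ)/def2-SVP in the gas phase.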